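A: Two bonds have to form and two have to break in `C/[N:8]=[CH:9]\N[CH:2](C)[CH:3](C)[NH2:6]>>C[NH:8][CH:9]1N[CH:2]1C.[H]/[N:6]=[CH:3]\C`: C2-C9 and N8-H6 form, C2-C3 and N6-H6 break.

B: What becomes of the two bonds that stay?

A: C3-N6 rises to a double bond, and C9-N8 drops to a single bond. H6 passes from N6 to N8. C2 parts from C3 and joins C9, which closes a three-membered ring of C2, C9 and the nitrogen between them in `CNC1NC1C`. The other fragment leaves as `[H]/N=C\C`.

B: Where do the structures of the path come from?

A: The saddle point and the minima on both sides were optimised at B3LYP-D3(BJ)/def2-SVP. At the saddle point the reacting atoms C2, C3, N6, H6, N8 and C9 form a ring of six atoms. Every other level is a single point on those geometries.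

B: Two questions, then. How high is the barrier at the level of the geometries, and how far does the number differ from one level to the next?

A: The level is B3LYP-D3(BJ)/def2-SVP in the gas phase and the energies are given in electronic energy, unless something else is named; a barrier is counted from the minimum at the reactant end of the path. The calculation gives the step an 80.0 kcal/mol barrier in electronic energy above the minimum at the reactant end of the path at B3LYP-D3(BJ)/def2-SVP in the gas phase.

B: And the two ends of the path?

A: Between them lies a reaction energy in electronic energy between the minima at the two ends of the path at B3LYP-D3(BJ)/def2-SVP in the gas phase that comes to 42.0 kcal/mol.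

B: What is left with the dispersion term taken away?

A: That single point comes to an 81.4 kcal/mol barrier in electronic energy above the minimum at the reactant end of the path at B3LYP/def2-SVP//B3LYP-D3(BJ)/def2-SVP in the gas phase. Beside it stands a reaction energy in electronic energy between the minima at the two ends of the path at B3LYP/def2-SVP//B3LYP-D3(BJ)/def2-SVP in the gas phase that comes to 39.9 kcal/mol. At B3LYP-D3(BJ)/def2-SVP, in electronic energy, the D3(BJ) dispersion term lowers the barrier, counted from the minimum at the reactant end of the path, by 1.4 kcal/mol.

B: Now M06-2X/def2-TZVP. Which way does the shift go, and by how much?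

A: This single point yields an 84.9 kcal/mol barrier in electronic energy above the minimum at the reactant end of the path at M06-2X/def2-TZVP//B3LYP-D3(BJ)/def2-SVP in the gas phase. For the two ends there is a reaction energy in electronic energy between the minima at the two ends of the path at M06-2X/def2-TZVP//B3LYP-D3(BJ)/def2-SVP in the gas phase that comes to 40.3 kcal/mol. Set against B3LYP-D3(BJ)/def2-SVP, M06-2X/def2-TZVP//B3LYP-D3(BJ)/def2-SVP raises the barrier, counted from the minimum at the reactant end of the path, by 4.9 kcal/mol, both in electronic energy in the gas phase.

B: And ωB97M-V/def2-TZVP, on the same structures?

A: The saddle point here stands at an 86.9 kcal/mol barrier in electronic energy above the minimum at the reactant end of the path at ωB97M-V/def2-TZVP//B3LYP-D3(BJ)/def2-SVP in the gas phase. The two ends are separated by a reaction energy in electronic energy between the minima at the two ends of the path at ωB97M-V/def2-TZVP//B3LYP-D3(BJ)/def2-SVP in the gas phase that comes to 40.9 kcal/mol. Set against B3LYP-D3(BJ)/def2-SVP, ωB97M-V/def2-TZVP//B3LYP-D3(BJ)/def2-SVP raises the barrier, counted from the minimum at the reactant end of the path, by 6.9 kcal/mol, both in electronic energy in the gas phase.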